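What could the forecaster see? Only the drawn molecules, the two bonds that change, and the question. It had no energy, no length and no charge from any calculation. I start from the same place.

The reaction is `CC[S-:3].[CH3:7][F:4]>>CC[S:3][CH3:7].[F-:4]`. I name the players at once: partner A is `CC[S-:3]`, which bears S3, and partner B is `[CH3:7][F:4]`, which bears F4 and C7. Sulfur carries the formal negative charge. C7 is a methyl carbon with three hydrogens and one fluorine. S3-C7 forms. C7-F4 breaks. Fluoride leaves with the charge. That much is on the page.

Now the forecaster's reasoning. It pictured a substitution in which sulfur would come in opposite to fluorine. The forecaster judged the sulfur anion to be a soft and capable nucleophile toward an open methyl carbon. From that alone it expected an intrinsic cost of middling size. The forecaster thought fluoride the poorest leaving group among the halides. It reasoned that the carbon-fluorine bond would be short and strong, and that the small anion would find only partial support in a polar aprotic medium. The forecaster argued that the breaking bond should therefore stretch a good deal, and that sulfur could only then take over. The new bond to sulfur was expected to remain clearly above its final length at that point. The forecaster concluded that the saddle point should lie toward the product side, that is, late. For the barrier it expected a cost above that of the heavier halides, and it thought the price of bringing two molecules to one place should be counted in as well.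

I commit to that and go on to the calculation. Geometry comes before energy. I take the new bond. The optimised saddle point has S3-C7 at 2.48 Å at the transition state, and the finished bond stands as S3-C7 at 1.82 Å at the product end of the path. On this distance, the blind forecast of 2.35 Å for S3-C7 at the transition state was 0.13 Å too short, which counts as a hit.

Then the bond to fluorine. It sets out as C7-F4 at 1.41 Å at the reactant end of the path. At the top I find C7-F4 at 1.84 Å at the transition state. The forecast of 1.85 Å for C7-F4 was 0.01 Å too long, which counts as a hit.

Is this a true saddle point? The frequency analysis shows a single imaginary frequency of 574i cm-1. As for the shape of the route, the path has a single stage.

How far have the bonds come? I need a convention here: the charges are IAO charges and the bond orders are of Wiberg's kind, in the IAO basis, at B3LYP-D3(BJ)/ma-def2-SVP (with p functions on hydrogen). The analysis assigns a bond order of 0.48 for S3-C7 at the transition state and a bond order of 0.41 for C7-F4. Put as progress, S3-C7 has covered 46% of the way to its product bond order, and C7-F4 has covered 53% of the way to its product bond order. As a mean, the two forming and breaking bonds have made 49% of their change in bond order on average. Where the saddle point lies along the way is now the question: the blind forecast that the transition state would be late does not hold: the transition state is central.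

Where does the charge go? Sulfur carries a charge of -0.92 e on S3 at the reactant end of the path and a charge of -0.58 e on S3 at the transition state. Fluorine carries a charge of -0.37 e on F4 at the reactant end of the path and a charge of -0.69 e on F4 at the transition state. Counted by fragment, partner A has given up 0.36 e of charge at the transition state.

Energy is what remains. The convention once: the level is ωB97M-V/def2-TZVP//B3LYP-D3(BJ)/ma-def2-SVP (with p functions on hydrogen) in a conductor-like polarizable continuum model of acetonitrile and the energies are given in free energy (harmonic, 1 M), unless something else is named; a barrier is counted from the separated molecules; the geometries were optimised in that medium too. Across the whole step the calculation finds a reaction energy of -9.9 kcal/mol in free energy (harmonic, 1 M) between the separate, relaxed molecules of the two sides at ωB97M-V/def2-TZVP//B3LYP-D3(BJ)/ma-def2-SVP (with p functions on hydrogen) in a conductor-like polarizable continuum model of acetonitrile. The climb to the saddle point comes out as a barrier of 27.0 kcal/mol in free energy (harmonic, 1 M) above the separated molecules at ωB97M-V/def2-TZVP//B3LYP-D3(BJ)/ma-def2-SVP (with p functions on hydrogen) in a conductor-like polarizable continuum model of acetonitrile. For this height, the blind forecast of 27.0 kcal/mol for the barrier in free energy (harmonic, 1 M) above the separated molecules at ωB97M-V/def2-TZVP//B3LYP-D3(BJ)/ma-def2-SVP (with p functions on hydrogen) in a conductor-like polarizable continuum model of acetonitrile was exactly right, which counts as a hit.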